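The reactant `[CH2:8]=[C:4](O)[C:1](=[O:5])[NH:6]C` is a secondary amide whose carbonyl carbon C1 carries three neighbours of interest: the oxygen O5, the nitrogen N6 with its methyl group and one hydrogen, and the carbon C4. C4 bears a hydroxyl group and is joined by a double bond to the terminal methylene carbon C8. In the product `C[NH:6][CH2:8][C:4](O)=[C:1]=[O:5]` the nitrogen stands on C8, and C4, C1 and O5 make up a cumulated chain. As drawn, the step is `C[NH:6][C:1](=[O:5])[C:4](O)=[CH2:8]>>C[NH:6][CH2:8][C:4](O)=[C:1]=[O:5]`. The bond N6-C8 forms and the bond N6-C1 breaks. C4-C8 drops to a single bond, and C1-C4 rises to a double bond. The reacting atoms N6, C1, C4 and C8 close a ring of four atoms at the transition state, and no further molecule takes part.

What would one expect from these structures alone? The forecaster reasoned that a nitrogen shifting across a three-carbon chain through a four-membered array should meet an unfavourable orbital arrangement, so that the barrier should be large. It reasoned further that the product should lie above the amide in energy, and that the climb would have to cover this difference. The forecaster judged the methylene carbon to be a poor partner for the incoming nitrogen, so that the new bond should pay back only near the product geometry. On the sequence, the forecaster concluded that the amide bond would lengthen first and that the nitrogen would swing over to the methylene carbon only afterwards. It expected a single saddle with no intermediate, a path in one stage, and a late transition state.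

Two conventions are needed for what the calculation gives. On energies, unless something else is named, an energy here is an electronic energy at B3LYP-D3(BJ)/def2-SVP in the gas phase, and a barrier is counted from the minimum at the reactant end of the path. On bonding, the bond orders are of Wiberg's kind, in the IAO basis.

The place to look along the path is the pair of bonds at nitrogen, and the top of the profile is the natural point to inspect: at 34% of the stretch of the path in which the bonds change the electronic energy at B3LYP-D3(BJ)/def2-SVP in the gas phase is 72.7 kcal/mol above the minimum at the reactant end of the path, with N6-C8 at 1.90 Å (bond order 0.58), N6-C1 at 1.54 Å (0.84). For this shift the path shows a barrier of 72.7 kcal/mol in electronic energy above the minimum at the reactant end of the path at B3LYP-D3(BJ)/def2-SVP in the gas phase. A single-point energy on the same geometries leads to a barrier of 73.2 kcal/mol in electronic energy above the minimum at the reactant end of the path at ωB97M-V/def2-TZVP//B3LYP-D3(BJ)/def2-SVP in the gas phase. As to the height, the blind forecast of 55.0 kcal/mol for the barrier in electronic energy above the minimum at the reactant end of the path at B3LYP-D3(BJ)/def2-SVP in the gas phase was 17.7 kcal/mol too low.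

Where does this saddle stand relative to the bond changes? The blind forecast that the transition state would be late does not hold: judged by how far the bond changes have come, the transition state is central.

The next thing to look at is the same pair of bonds at the product end of the stretch, where the nitrogen has taken its new place on the methylene carbon. In the computed path, at 100% of the stretch of the path in which the bonds change the electronic energy at B3LYP-D3(BJ)/def2-SVP in the gas phase is 46.7 kcal/mol above the minimum at the reactant end of the path, with N6-C8 at 1.46 Å (bond order 0.99), N6-C1 at 2.36 Å (0.12).

There remains the question of how the two changes at nitrogen are distributed between these points. Regarding the profile of the path as a whole, the blind forecast that the path would run in one stage does not hold: the path runs in two stages through a single transition state, with no minimum between them. On the sequence of the two bonds at N6, the forecast that N6-C1 would change before N6-C8 along the path has the numbers leaning against it: at the saddle they put N6-C8 ahead, though not by enough on every measure for a firm call.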